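The first thought on seeing the structures would be to ask which atoms each molecule brings to the product. The step as drawn runs `C1CC1[C:3]([CH:2]=[C:8]=[O:4])=[O:7].FC(F)(F)[CH:6]=[O:5]>>FC(F)(F)[C@H:6]1[O:7][C:3](C2CC2)=[CH:2][C:8](=[O:4])[O:5]1`. As drawn, from left to right, this step is a [4+2] cycloaddition of an alpha-oxoketene with a carbonyl compound to a 1,3-dioxin-4-one. Partner A is `[O:4]=[C:8]=[CH:2][C:3](=[O:7])C1CC1`, which bears C2, C3, O4, O7 and C8, and partner B is `[O:5]=[CH:6]C(F)(F)F`, which bears O5 and C6.

In partner A, C3 carries the cyclopropyl ring and the carbonyl oxygen O7. C2 is a methine carbon joined to C3 and to the ketene carbon C8, and C8 carries O4. In partner B, C6 carries the trifluoromethyl group, and O5 is its carbonyl oxygen. The product holds a six-membered ring with two ring oxygens. Two bonds form, O7-C6 and C8-O5. As drawn, C3-C2 rises to a double bond, while O7-C3, C2-C8 and C6-O5 each drop to a single bond.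

The forecaster pictured the lone pair of O5 attacking an empty in-plane orbital at C8. It reasoned that this route would largely avoid orbital twisting and would ease the barrier. The forecaster judged C8 a strong electrophile and O5 a competent nucleophile despite the trifluoromethyl group. That pairing should make C8-O5 the shorter of the two forming bonds at the transition state. The forecaster thought the trifluoromethyl group would make C6 unusually electrophilic and would pull O7 toward C6. That pull was expected to bring the two distances closer and to ease the barrier further. The forecaster concluded that two new sigma bonds and a stable cyclic ester would make the reaction strongly exothermic. The transition state should therefore be early. The forecaster also guessed a figure for the barrier and a figure for each forming bond.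

Turning to energy, energies are given in electronic energy with zero-point energy at PBE0-D3(BJ)/def2-SVP//B3LYP-D3(BJ)/def2-SVP in the gas phase, unless something else is named, and a barrier is counted from the separated molecules. The two sides of the drawn step are separated by a reaction energy in electronic energy with zero-point energy between the separate, relaxed molecules of the two sides at PBE0-D3(BJ)/def2-SVP//B3LYP-D3(BJ)/def2-SVP in the gas phase that comes to -37.4 kcal/mol. For the saddle point, the calculation gives a 4.8 kcal/mol barrier in electronic energy with zero-point energy above the complex of the two partners at PBE0-D3(BJ)/def2-SVP//B3LYP-D3(BJ)/def2-SVP in the gas phase. The same saddle point also carries a -3.3 kcal/mol barrier in electronic energy with zero-point energy above the separated molecules at PBE0-D3(BJ)/def2-SVP//B3LYP-D3(BJ)/def2-SVP in the gas phase. The blind forecast of 9.0 kcal/mol for the barrier in electronic energy with zero-point energy above the separated molecules at PBE0-D3(BJ)/def2-SVP//B3LYP-D3(BJ)/def2-SVP in the gas phase lies 12.3 kcal/mol over the calculated value. The separated molecules first bind to a complex that lies 8.1 kcal/mol below them; the saddle point lies above that complex and below the separated molecules: hence the minus sign. The depth of the complex is no sharp number here: in a double-zeta basis close partners borrow each other's basis functions, and that lowers both the complex and the transition state by a few kcal/mol against the separated molecules.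

The geometry belongs to a path on which the path has a single stage. The optimised saddle point has an O7-C6 distance of 2.00 Å at the transition state. The forecast of 2.10 Å for O7-C6 is 0.10 Å longer than the calculated value and counts as a hit. The second new bond comes next, with a C8-O5 distance of 2.14 Å. The forecast of 1.80 Å for C8-O5 is 0.34 Å shorter than the calculated value. Side by side, O7-C6 at the transition state, 2.00 Å, is shorter than C8-O5, 2.14 Å. The forecast that C8-O5 would be the shorter of the two forming bonds does not hold. The path ends with an O7-C6 distance of 1.41 Å at the product end of the path and a C8-O5 distance of 1.40 Å.

The partners at the saddle point carry an electronic distortion energy of partner A of 9.8 kcal/mol at B3LYP-D3(BJ)/def2-SVP in the gas phase and an electronic distortion energy of partner B of 4.4 kcal/mol at B3LYP-D3(BJ)/def2-SVP in the gas phase. Between them the calculation places an electronic interaction energy of -19.0 kcal/mol between the two distorted partners at the transition state at B3LYP-D3(BJ)/def2-SVP in the gas phase. On the frontier orbitals, the gap from the HOMO of partner B to the LUMO of partner A at B3LYP-D3(BJ)/def2-SVP, 6.6 eV, is larger than the gap from the HOMO of partner A to the LUMO of partner B at B3LYP-D3(BJ)/def2-SVP, 4.9 eV.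

The last question is how far the bonding has moved at the saddle point. For this, by bond order is meant the Wiberg bond order in the IAO basis, by charge the IAO charge, at B3LYP-D3(BJ)/def2-SVP. Inside the framework of partner A the computed structure has a C3-C2 bond order of 1.20 at the transition state, an O7-C3 bond order of 1.55 and a C2-C8 bond order of 1.46. At the aldehyde and ketene oxygens stand a C6-O5 bond order of 1.67 and an O4-C8 bond order of 2.10. The two new bonds stand at an O7-C6 bond order of 0.27 and a C8-O5 bond order of 0.17. O7-C6 has made 26% of its change in bond order, and C8-O5 has made 17% of its change in bond order. On average the two forming bonds stand at 22% of their change in bond order. The blind forecast that the transition state would be early holds: the saddle point is early. For steps of this kind the more reliable ωB97M-V/def2-TZVP puts the reaction energy about 8 kcal/mol higher than PBE0-D3(BJ)/def2-SVP does, which would make it about -29 kcal/mol with zero-point energy for this step. For steps of this kind ωB97M-V/def2-TZVP puts the barrier above the complex of the two partners about 5 kcal/mol higher than PBE0-D3(BJ)/def2-SVP does.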